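Look first at the two partners as drawn. The nitrile oxide `CC[C:3]#[N+:8][O-:1]` has an ethyl group on C3, the carbon at the end of the triple bond. Beyond N8 sits O1, which bears no group at all; O1 carries the formal negative charge and N8 the formal positive one. The alkene `CC/[CH:7]=[CH:9]/C` is a plain internal one: C7 carries an ethyl group, C9 carries a methyl group, and each of these two carbons keeps one hydrogen. Only these alkyl groups sit on or next to the reacting atoms.

C3 and O1 are the two ends of the nitrile oxide that can bond to the two ends of the double bond, and this can happen in two ways. Path 2 is drawn as `CC[C:3]#[N+:8][O-:1].CC/[CH:7]=[CH:9]/C>>CC[C:3]1=[N:8][O:1][C@H:9](C)[C@H:7]1CC`: C3-C7 forms and O1-C9 forms. Path 1 is drawn as `CC[C:3]#[N+:8][O-:1].CC/[CH:7]=[CH:9]/C>>CC[C:3]1=[N:8][O:1][C@@H:7](CC)[C@@H:9]1C`: C3-C9 forms and O1-C7 forms. Both products have a five-membered ring made of C3, N8, O1 and the two alkene carbons. On both paths the alkene bond C7-C9 drops to a single bond, and the link between C3 and N8 is drawn as a double bond in the ring. The products differ only in where the alkyl groups stand. In the product of path 2 the ring carbon bonded to O1 carries the methyl group and the ring carbon bonded to C3 carries the ethyl group. In the product of path 1 these two groups have traded places. So the ethyl group on C3 has the alkene's ethyl group as its neighbour on path 2 and the alkene's methyl group as its neighbour on path 1.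

The forecaster reasoned that the two alkyl groups would perturb the alkene orbitals nearly alike. It thought that the frontier orbital coefficients at C7 and C9 would be close to equal. The forecaster argued that the choice would then rest on the room each group takes up, with the ethyl-bearing C3 better placed on the methyl-bearing C9. It judged that the step from methyl to ethyl would matter only slightly at a forming bond. The forecaster expected that path 1 would be marginally favoured, and that the two barriers would be about the same.

What follows is electronic energy at ωB97M-V/def2-TZVP on geometries from B3LYP-D3(BJ)/def2-SVP in the gas phase, with each barrier counted from the separated molecules, wherever nothing else is named. On the two barriers: the blind forecast that the two barriers would come out about the same holds: the barrier in electronic energy above the separated molecules at ωB97M-V/def2-TZVP//B3LYP-D3(BJ)/def2-SVP in the gas phase on path 2, 14.5 kcal/mol, and that on path 1, 15.0 kcal/mol, are about the same.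

Next come the two transition states themselves, where the reacting atoms form a ring of five atoms on each path. A word on the yardstick for the new bonds: the bond orders are of Wiberg's kind, in the IAO basis, at B3LYP-D3(BJ)/def2-SVP. On path 2 the calculation finds lengths of 2.20 Å for C3-C7 and 2.36 Å for O1-C9 at the transition state of path 2. Measured by bond order, C3-C7 has covered 30% of the way to its product bond order, and O1-C9 has covered 23% of the way to its product bond order. Turning to path 1, the optimised structure has lengths of 2.21 Å for C3-C9 and 2.36 Å for O1-C7 at the transition state of path 1. In bond order terms, C3-C9 has covered 30% of the way to its product bond order, and O1-C7 has covered 23% of the way to its product bond order. The transition state is early in both paths.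

Now the gap between the two paths. The barrier in electronic energy above the separated molecules at ωB97M-V/def2-TZVP//B3LYP-D3(BJ)/def2-SVP in the gas phase of path 1 and that of path 2 lie 0.5 kcal/mol apart, which counts as about the same. For the choice between them, path 2 and path 1 lie too close to name a winner.

Each path ends at its own ring product. The reaction energy in electronic energy between the separate, relaxed molecules of the two sides at ωB97M-V/def2-TZVP//B3LYP-D3(BJ)/def2-SVP in the gas phase on path 2, -50.4 kcal/mol, and that on path 1, -50.2 kcal/mol, are about the same.

There is a second pair of barriers to read beside the first. The barrier in electronic energy above the separated molecules at B3LYP-D3(BJ)/def2-SVP in the gas phase on path 2, 10.0 kcal/mol, and that on path 1, 10.4 kcal/mol, are about the same.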